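Which bonds have to be made and broken in `CC1(c2ccco2)C[C:3](=[O+:1][O-:7])C1>>CC1(c2ccco2)C[C:3]2(C1)[O:1][O:7]2`? C3-O7 forms, and C3-O1 drops to a single bond. No drawn bond breaks. O1 carries a formal positive charge and O7 a formal negative one on the left, and both are neutral on the right. The product holds a new three-membered ring of one carbon and two oxygen atoms, and that carbon also belongs to the four-membered carbon ring bearing the methyl group and the furan ring. The step drawn here, read from left to right, is a closure of a carbonyl oxide to a dioxirane.

What has to be known before anyone quotes a barrier for this closure? How high is the saddle point? From which starting point is it counted? Does the number move with the level, and with the medium? Where does the step end?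

A height needs its terms fixed first. The setting, unless another is named: electronic energy, ωB97M-V/def2-TZVP//B3LYP-D3(BJ)/def2-SVP, the gas phase, with a barrier measured from the reactant at its lowest located minimum. The calculation gives an 18.1 kcal/mol barrier in electronic energy above the reactant at its lowest located minimum at ωB97M-V/def2-TZVP//B3LYP-D3(BJ)/def2-SVP in the gas phase.

From where, then, does that count begin? One molecule reacts here, so the count has a single reactant. The minimum at the reactant end of the path is a starting point of its own, and a sceptic asks for it as well. The calculation reports an 18.1 kcal/mol barrier in electronic energy above the minimum at the reactant end of the path at ωB97M-V/def2-TZVP//B3LYP-D3(BJ)/def2-SVP in the gas phase.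

Next the level has to be tested, with the structures left alone. With the saddle point and the minima on both sides kept as optimised at B3LYP-D3(BJ)/def2-SVP, the barrier in electronic energy above the reactant at its lowest located minimum in the gas phase comes to 20.8 kcal/mol at B3LYP-D3(BJ)/def2-SVP, 20.1 kcal/mol at B3LYP-D3(BJ)/def2-TZVP, 21.0 kcal/mol at PBE0-D3(BJ)/def2-TZVP, 21.5 kcal/mol at ωB97X-D/def2-SVP and 18.1 kcal/mol at ωB97M-V/def2-TZVP. Each shift needs checking against the level that produced the geometries. Take the basis set alone: from B3LYP-D3(BJ)/def2-SVP to B3LYP-D3(BJ)/def2-TZVP//B3LYP-D3(BJ)/def2-SVP the barrier, counted from the reactant at its lowest located minimum, moves by 0.7 kcal/mol: the two values count as about the same; both barriers are in electronic energy in the gas phase. Take another functional with that same change of basis set: from B3LYP-D3(BJ)/def2-SVP to PBE0-D3(BJ)/def2-TZVP//B3LYP-D3(BJ)/def2-SVP the barrier, counted from the reactant at its lowest located minimum, moves by 0.2 kcal/mol: the two values count as about the same; both barriers are in electronic energy in the gas phase. Take a different functional on the original basis set: from B3LYP-D3(BJ)/def2-SVP to ωB97X-D/def2-SVP//B3LYP-D3(BJ)/def2-SVP the barrier, counted from the reactant at its lowest located minimum, moves by 0.7 kcal/mol: the two values count as about the same; both barriers are in electronic energy in the gas phase.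

Does a surrounding continuum change the count? For acetonitrile, going from the gas phase to a conductor-like polarizable continuum model of acetonitrile at B3LYP-D3(BJ)/def2-SVP, in electronic energy, moves the barrier, counted from the reactant at its lowest located minimum, by 0.7 kcal/mol: the two values count as about the same. With the second model, going from the gas phase to the SMD (solvation model based on density) continuum model of acetonitrile at B3LYP-D3(BJ)/def2-SVP, in electronic energy, moves the barrier, counted from the reactant at its lowest located minimum, by 0.7 kcal/mol: the two values count as about the same. For toluene, going from the gas phase to a conductor-like polarizable continuum model of toluene at B3LYP-D3(BJ)/def2-SVP, in electronic energy, moves the barrier, counted from the reactant at its lowest located minimum, by 0.3 kcal/mol: the two values count as about the same. With its second model, going from the gas phase to the SMD (solvation model based on density) continuum model of toluene at B3LYP-D3(BJ)/def2-SVP, in electronic energy, moves the barrier, counted from the reactant at its lowest located minimum, by 0.3 kcal/mol: the two values count as about the same.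

That leaves the end of the path. The closure has a -21.9 kcal/mol reaction energy in electronic energy between the minima at the two ends of the path at B3LYP-D3(BJ)/def2-SVP in the gas phase. The closure shows a -25.8 kcal/mol reaction energy in electronic energy between the minima at the two ends of the path at ωB97M-V/def2-TZVP//B3LYP-D3(BJ)/def2-SVP in the gas phase.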